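`[Pd+:3](<-[P:5](C)(C)c1ccccc1)([c:6]1c(c2cc(OC)ccc2n1Cc1ccccc1)CC(N)=O)<-[OH:1][B-:4](O)(O)[c:2]1cccs1>>[Pd:3](<-[P:5](C)(c1ccccc1)C)(<-[OH:1][B:4](O)O)([c:2]1cccs1)[c:6]1n(Cc2ccccc2)c2ccc(OC)cc2c1CC(N)=O`

Start at the far end of this drawing, at the five-membered ring that contains sulfur. Its carbon C2, the neighbour of the sulfur, carries boron B4, and B4 holds three hydroxyl groups and a negative charge. Walk on through the oxygen O1 of one of those hydroxyl groups and you arrive at Pd3, drawn with a positive charge. What happens here is a transmetalation from a bound boronate. Every shape and every energy you meet on this walk comes from a single calculated path. Both energies and geometries stem from a neural network potential named OrbMol v2.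

What else sits on the metal? The phosphine is dimethylphenylphosphine, bound through P5. The remaining group is C6, a carbon in the five-membered ring of an indole. The nitrogen beside C6 bears a benzyl group, the ring carbon on its other side bears a methylene and a primary amide, and the benzene ring of the indole bears a methoxy group.

Now look across the arrow. Which group moves? C2 leaves B4 for Pd3. On the right-hand side, B4 has lost its charge and keeps its three hydroxyl groups, and it stays on the metal through O1.

Does the left-hand drawing tell you everything about the thiophene carbon? C2 already touches Pd3 at the start, though the drawing shows no bond between the two. How are the groups arranged around the metal along the way? Around Pd3, C2 faces P5 and O1 faces C6 in the transition structure. The angle P5-Pd3-C2 is 174° at the saddle and 177° in the second minimum. The angle C6-Pd3-C2 reads 96° in the transition state, against 104° in the first minimum and 88° in the second minimum.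

How far has the transfer gone at its summit? Pd3-C2 passes from 2.35 Å through 2.15 Å in the transition structure to 2.05 Å. C2-B4 is 1.66 Å in the first minimum and 1.94 Å at the saddle point. And the groups that stay on the metal? In the first minimum Pd3-P5 is 2.24 Å, at the saddle point 2.27 Å, in the second minimum 2.34 Å. Pd3-C6 reads 1.97 Å in the transition structure, against 1.97 Å in the first minimum and 1.96 Å in the second minimum.

What does the climb cost? The scale is gas-phase electronic energy, from the starting minimum, unless said otherwise. You pay a 6.6 kcal/mol barrier in electronic energy. The path started from one starting conformer. Add the thermal terms and you get 6.5 kcal/mol as the free energy of activation at 298 K (low modes after Grimme).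

Where does the path finish? The step ends 12.6 kcal/mol below its start in electronic energy. In free energy at 298 K the end lies at -13.1 kcal/mol against the start. That leaves 19.2 kcal/mol in electronic energy for the reverse step. The potential approximates ωB97M-V/def2-TZVPD. Keep one boundary of this walk in mind as you leave it. Only this step of the coupling was computed, starting from the bound boronate.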